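What the forecaster could see were the structures and the bonds that change, and it could see no number of the calculation. The reaction as drawn is `C[C@H](C[OH:5])[C@]1(C)SC(N[C@H]2C[C@H]3C[C@@H]2[C@H](O)C3)=NC1=O.CN(C)c1cc[n+:4]([C:6](C)=O)cc1.CC(C)[C:9](=O)[O-:1]>>C[C@H](C[O:5][C:6](C)=O)[C@]1(C)SC(N[C@H]2C[C@H]3C[C@@H]2[C@H](O)C3)=NC1=O.CC(C)[C:9](=O)[OH:1].CN(C)c1cc[n:4]cc1`. As drawn, the step is an acyl transfer from an acyl pyridinium ion to an alcohol, with a carboxylate taking the proton. In the reactants, N4 of the pyridinium ring carries the acetyl group and the formal positive charge. O5 is the oxygen of the primary hydroxyl group of the substrate, and H5 is the proton of that group. O1 is an oxygen of the isobutyrate, which bears the negative charge. The substrate has a second hydroxyl group on its bicyclic ring, and that group is unchanged in the product. O5-C6 forms and H5-O1 forms; C6-N4 breaks and O5-H5 breaks.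

From the structures alone, one would expect the reactants to lie together as a tightly bound ion pair. The forecaster reasoned that part of this attraction would have to be given up as the charges are neutralised. It argued that the acetyl carbon should be very electrophilic and that the bare carboxylate should be a strong base in the gas phase. The forecaster reasoned that the hydroxyl group should become a much better nucleophile as H5 shifts. Some cost was expected for bringing O5 onto C6 and for making C6 pyramidal. The forecaster inferred its figure for the barrier from these arguments.

The forecaster thought that C6-N4 would be long and weak in the acetyl dimethylaminopyridinium, and that it should be stretched at the transition state because the pyridine should depart largely after addition. The forecaster pictured the proton in flight but closer to O5, because the carboxylic acid should form completely only as alkoxide character develops. It expected O5-H5 to be clearly elongated.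

The calculation comes next. Both geometries and energies were computed with a neural network potential named OrbMol v2. The potential imitates ωB97M-V with def2-TZVPD. Every electronic energy carries a correction from a small network taught on related steps at the potential's target DFT level. Energies are gas-phase electronic energy, measured from the starting minimum; in that minimum the molecules lie together as a single complex.

For this step the calculation finds a barrier that comes to 6.3 kcal/mol. The blind guess of 12.0 kcal/mol for the barrier lies 5.7 kcal/mol over the calculated value. The energy of the whole step appears as a -16.4 kcal/mol reaction energy from one end of the path to the other, with the products together as one complex. Just one starting arrangement and conformer of the partners was followed.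

The remaining questions concern the geometry and the bonding of the saddle point. Between the alcohol oxygen and the acetyl carbon the optimised structures have O5-C6 measuring 2.01 Å in the transition state, against O5-C6 at 1.37 Å at the path's product end. Between the proton and the carboxylate oxygen they have H5-O1 measuring 1.21 Å at the transition state, against H5-O1 at 0.98 Å in the path's last minimum. Wiberg bond orders were computed with GFN2-xTB. The two forming bonds show an O5-C6 bond order of 0.27 at the saddle point and an H5-O1 bond order of 0.43. Within the carboxylate, the calculation gives a C9-O1 bond order of 1.34. The two breaking bonds show a C6-N4 bond order of 0.83 and an O5-H5 bond order of 0.40.

The bond to the pyridine nitrogen comes with C6-N4 at 1.47 Å at the path's reactant end and C6-N4 at 1.53 Å in the transition state. The guess of 1.80 Å for C6-N4 is 0.27 Å longer than the calculated value. The bond between the alcohol oxygen and its proton comes with O5-H5 at 1.00 Å at the path's reactant end and O5-H5 at 1.20 Å at the saddle point. The guess of 1.20 Å for O5-H5 is exactly the calculated value. Electronic energies contain no zero-point energy, while a hydrogen moves in this step. The path ends with the pyridine off the carbon, and a shallow adduct in between cannot be ruled out at the reference level.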